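In `C[Si](C)(C)O[C:2]1=[CH:4][O:8][C:5]1(C)C>>C[Si](C)(C)O[C:2](=[C:5](C)C)[CH:4]=[O:8]` I have one bond to break, O8-C5, and no bond to make. I read the rest off the drawing. C2-C5 rises to a double bond. O8-C4 rises to a double bond. C4-C2 drops to a single bond. The ring in the reactant has four atoms, and it opens.

Now the change. I start with a trimethylsiloxy group on C2: `C[C:5]1(C)[O:8][CH:4]=[C:2]1O[Si](C)(C)C`. The other member has a propanoyl group on C2: `CCC(=O)[C:2]1=[CH:4][O:8][C:5]1(C)C`. The two share the ring, the two methyl groups on C5 and the hydrogen on C4. Where does the group stand relative to the reacting atoms? C2 keeps the same three neighbours. It is bonded to C5, and C5 is the carbon that loses a bond. The group stands next to that atom.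

I write down what is open. How high is the barrier for each member? How far has O8-C5 come at each transition state? What charge sits on its two ends there? Where does each step end?

The barriers come first, and I fix my terms. Read every energy as electronic energy at ωB97M-V/def2-TZVP on geometries from B3LYP-D3(BJ)/def2-SVP in the gas phase unless the sentence names something else, and every barrier as measured from the reactant at its lowest located minimum. In the calculation, going from the propanoyl member to the trimethylsiloxy member raises the barrier in electronic energy above the reactant at its lowest located minimum at ωB97M-V/def2-TZVP//B3LYP-D3(BJ)/def2-SVP in the gas phase by 7.3 kcal/mol, from 23.5 kcal/mol to 30.8 kcal/mol. The energies that came with the geometries are worth a look too. The barrier in electronic energy above the reactant at its lowest located minimum at B3LYP-D3(BJ)/def2-SVP in the gas phase for the propanoyl member, 19.7 kcal/mol, is lower than that for the trimethylsiloxy member, 26.6 kcal/mol.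

On to the transition states. I need one more convention. Charges are IAO charges and bond orders are Wiberg bond orders in the IAO basis, at B3LYP-D3(BJ)/def2-SVP. I take the trimethylsiloxy member again: the transition state of the trimethylsiloxy member is central. Then the other one: the transition state of the propanoyl member is late.

The bond to ask about is O8-C5, the one that breaks. How much of its change has it made at the saddle point? The share of its change in bond order that O8-C5 has made at the transition state of the trimethylsiloxy member, 52%, is smaller than that at the transition state of the propanoyl member, 63%.

C5 is one end of that bond, and it is bonded to C2. What charge does it carry? The calculation finds that the charge on C5 at the transition state of the trimethylsiloxy member, 0.23 e, is more negative than that at the transition state of the propanoyl member, 0.31 e. O8 is the other end. What charge sits there? At that end, the charge on O8 at the transition state of the propanoyl member, -0.45 e, and that at the transition state of the trimethylsiloxy member, -0.47 e, are about the same.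

Where does each step end? I draw both products: `C[C:5](C)=[C:2]([CH:4]=[O:8])O[Si](C)(C)C` and `CCC(=O)[C:2]([CH:4]=[O:8])=[C:5](C)C`. Each keeps its group on C2. As computed, the reaction energy in electronic energy between the reactant and the product, each at its lowest located minimum at ωB97M-V/def2-TZVP//B3LYP-D3(BJ)/def2-SVP in the gas phase for the propanoyl member, -12.9 kcal/mol, is higher than that for the trimethylsiloxy member, -25.3 kcal/mol.

Does the charge on C5 at the transition state go along with the barrier here?

In this pair the lower barrier in electronic energy above the reactant at its lowest located minimum at ωB97M-V/def2-TZVP//B3LYP-D3(BJ)/def2-SVP in the gas phase goes with the more positive charge on C5 at the transition state.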